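`COc1cccc([C@H:4]2O[CH2:9][CH:2]=[CH:3]2)c1`

C4 bears H4, the ring oxygen and an aryl ring with a methoxy group in the meta position. C9, on the other side of that oxygen, bears H9 and a second hydrogen, and it has no aryl group. C4 is bonded to C3 and C9 to C2, and C2 and C3 share the double bond of the reactant's ring, so the two saturated carbons flank the oxygen on one side and the double bond on the other. The ring in the reactant has five members, four carbons and one oxygen. The methoxy group takes no part in the bonds that change. The reaction as drawn is `COc1cccc([C@H:4]2O[CH2:9][CH:2]=[CH:3]2)c1>>COc1cccc(-[c:4]2o[cH:9][cH:2][cH:3]2)c1.[H][H]`. C4 keeps its aryl ring and C9 keeps its second hydrogen, while H4 and H9 leave as one molecule of dihydrogen and a furan ring remains.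

As drawn, from left to right, this step is a loss of dihydrogen from a five-membered ring (a 1,4-elimination across the ring).

The drawn structures fix the list of changes. H4-H9 forms, while H4-C4 and C9-H9 break. C4-C3 rises to a double bond, and so does C2-C9, and C3-C2 drops to a single bond. One new bond between the two hydrogens stands against two bonds lost from carbon.

Four questions arise from these structures: how high the barrier is, which of the two bonds to carbon changes first, where the transition state lies, and how many stages the path has. The forecaster reasoned that the barrier would be high because H4-C4 and C9-H9 would both have to break while only H4-H9 would be forming. The forecaster argued that the aryl ring on C4 would delocalize any incipient radical or cationic character. H4-C4 should therefore be the softer bond and should change before C9-H9. The forecaster reasoned that H4-H9 would form only once both hydrogens had moved substantially. The transition state should therefore lie centrally on the path. The forecaster pictured one continuous hand-off of the two hydrogens through a single saddle. No intermediate should appear, and the path should run in one stage.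

Two conventions apply to the numbers from here on. What follows is electronic energy at B3LYP-D3(BJ)/def2-SVP in the gas phase wherever nothing else is named, with each barrier counted from the minimum at the reactant end of the path. Bond orders are Wiberg bond orders in the IAO basis.

Where does the transition state lie? The transition state comes at 37% of the stretch of the path in which the bonds change. The blind forecast that the transition state would be central holds: judged by how far the bond changes have come, the transition state is central. How high does the saddle stand? The calculation gives a 48.1 kcal/mol barrier in electronic energy above the minimum at the reactant end of the path at B3LYP-D3(BJ)/def2-SVP in the gas phase. Beside it stands a 51.7 kcal/mol barrier in electronic energy above the minimum at the reactant end of the path at ωB97M-V/def2-TZVP//B3LYP-D3(BJ)/def2-SVP in the gas phase. As to the height, the blind forecast of 52.0 kcal/mol for the barrier in electronic energy above the minimum at the reactant end of the path at B3LYP-D3(BJ)/def2-SVP in the gas phase came out 3.9 kcal/mol too high.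

How do the two breaking bonds compare at the saddle? At the transition state, H4-C4 and C9-H9 are about equally far along. And do they change one after the other? The midpoint of each change is the place to look. H4-C4 reaches half of its change at 37% of the stretch of the path in which the bonds change, and C9-H9 reaches half of its change at 39% of that stretch. For the new bond between the hydrogens, H4-H9 reaches half of its change at 43% of that stretch. On the sequence of the two breaking bonds, the blind forecast that H4-C4 would change before C9-H9 along the path stays open: the calculation does not settle it.

Past the saddle, the molecule is read at the three bonds that involve H4 and H9. At 49% of the stretch of the path in which the bonds change the electronic energy at B3LYP-D3(BJ)/def2-SVP in the gas phase is 45.0 kcal/mol above the minimum at the reactant end of the path, with H4-H9 at 0.92 Å (bond order 0.61), H4-C4 at 1.64 Å (0.28), C9-H9 at 1.59 Å (0.31). The same three bonds come up once more at the last point to look at. At 91% of that stretch the energy is 22.0 kcal/mol, with H4-H9 at 0.77 Å (bond order 0.91), H4-C4 at 2.05 Å (0.05), C9-H9 at 2.02 Å (0.06). The point at 91% of that stretch is not the path's end: its energy stands 16.0 kcal/mol above the minimum at the product end of the path. The step has a 6.0 kcal/mol reaction energy in electronic energy between the minima at the two ends of the path at B3LYP-D3(BJ)/def2-SVP in the gas phase. The blind forecast that the path would run in one stage holds: the path runs in one stage.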